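`C/[CH:2]=[N+:9](/C)[O-:5].C[C:7]([N+](=O)[O-])=[CH2:4]`

Start with the bonds, and name them by their labels. Two bonds have to be made: C2-C7 forms and O5-C4 forms. Where do these atoms sit? Look at the two molecules. The one is `C/[CH:2]=[N+:9](/C)[O-:5]`: C2 is the carbon that carries a methyl group and is drawn doubly bonded to N9, and N9 in turn holds a methyl group and the negatively charged O5. The other is `C[C:7]([N+](=O)[O-])=[CH2:4]`: C7 carries a methyl group and the nitro group, and C4 is the methylene end of the double bond. What becomes of the double bonds as drawn? C2-N9 drops to a single bond, and C7-C4 drops to a single bond. The formal charges on N9 and O5 are gone in the product `C[C@H:2]1[N:9](C)[O:5][CH2:4][C@@:7]1(C)[N+](=O)[O-]`, a ring of five atoms as drawn, in which C2 and C7 are neighbours and both are stereocentres.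

What does the saddle point look like? The reacting atoms C2, N9, O5, C4 and C7 form a ring of five atoms there, and the approach is exo. You need one convention at this point: barriers are counted from the separated molecules; unless something else is named they are given in electronic energy, in the gas phase, at B3LYP-D3(BJ)/def2-SVP. All structures, the saddle point and the minima on both sides, come from that one optimisation; the other three levels are single points on them.

Now ask yourself what is open. How much does the barrier of this step depend on the level that evaluates it? Which way does each change of level go, and by how much?

Take the shifts in order of the names. For the level with the other dispersion-corrected hybrid, in electronic energy in the gas phase, the change from B3LYP-D3(BJ)/def2-SVP to PBE0-D3(BJ)/def2-SVP//B3LYP-D3(BJ)/def2-SVP lowers the barrier, counted from the separated molecules, by 1.5 kcal/mol. Next comes the third functional with its compact basis set: in electronic energy in the gas phase, the change from B3LYP-D3(BJ)/def2-SVP to M06-2X/6-31G(d)//B3LYP-D3(BJ)/def2-SVP moves the barrier, counted from the separated molecules, by 0.3 kcal/mol, which counts as about the same. And with the extended basis set? Here in electronic energy in the gas phase, the change from B3LYP-D3(BJ)/def2-SVP to M06-2X/6-311+G(d,p)//B3LYP-D3(BJ)/def2-SVP raises the barrier, counted from the separated molecules, by 2.9 kcal/mol.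

What are the barriers themselves? The geometry's own level yields a barrier of 5.7 kcal/mol in electronic energy above the separated molecules at B3LYP-D3(BJ)/def2-SVP in the gas phase. In the same order as above, you then find a barrier of 4.3 kcal/mol in electronic energy above the separated molecules at PBE0-D3(BJ)/def2-SVP//B3LYP-D3(BJ)/def2-SVP in the gas phase. The next single point delivers a barrier of 5.4 kcal/mol in electronic energy above the separated molecules at M06-2X/6-31G(d)//B3LYP-D3(BJ)/def2-SVP in the gas phase. The remaining one comes out as a barrier of 8.6 kcal/mol in electronic energy above the separated molecules at M06-2X/6-311+G(d,p)//B3LYP-D3(BJ)/def2-SVP in the gas phase.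

And the energy of the whole step? For the geometry's own level the calculation finds a reaction energy in electronic energy between the separate, relaxed molecules of the two sides at B3LYP-D3(BJ)/def2-SVP in the gas phase that comes to -27.7 kcal/mol. The second level has a reaction energy in electronic energy between the separate, relaxed molecules of the two sides at PBE0-D3(BJ)/def2-SVP//B3LYP-D3(BJ)/def2-SVP in the gas phase that comes to -34.5 kcal/mol. With the third you get a reaction energy in electronic energy between the separate, relaxed molecules of the two sides at M06-2X/6-31G(d)//B3LYP-D3(BJ)/def2-SVP in the gas phase that comes to -37.4 kcal/mol. The fourth closes the series with a reaction energy in electronic energy between the separate, relaxed molecules of the two sides at M06-2X/6-311+G(d,p)//B3LYP-D3(BJ)/def2-SVP in the gas phase that comes to -32.7 kcal/mol.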